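`O[C:9](O)=[O:2].C#[C:5][C:1](C)=O`

Let us begin with the ring of four atoms at the saddle point: C1, C5, C9 and O2. We write the whole reaction on the board with its labels, `O[C:9](O)=[O:2].C#[C:5][C:1](C)=O>>C#[C:5][C:9](O)(O)[O:2][C:1](C)=O`, and read it from left to right. On the left, C9 carries two hydroxyl groups and a double bond to O2. C1 is a carbonyl carbon holding a methyl group and C5, and C5 is one end of a carbon-carbon triple bond. On the right, C9 holds C5, both hydroxyl groups and O2, and O2 bridges C9 and C1. So C5-C9 forms, C1-O2 forms, C1-C5 breaks, and C9-O2 drops to a single bond, all in the same step. In effect the ethynyl group moves from C1 to C9, and O2 takes up the place it leaves on C1.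

How high is the saddle point for this exchange? And how far does that number differ from level to level?

The saddle point and the minima on both sides are optimised at B3LYP-D3(BJ)/def2-SVP, and every other level we name is a single point on those geometries. Our convention comes next: what follows is electronic energy at B3LYP-D3(BJ)/def2-SVP in the gas phase wherever nothing else is named, with each barrier counted from the separated molecules.

We take the shifts now and leave the barriers for the end. Which way does each one go, and by how much? Going from B3LYP-D3(BJ)/def2-SVP to M06-2X/def2-TZVP//B3LYP-D3(BJ)/def2-SVP, in electronic energy in the gas phase, raises the barrier, counted from the separated molecules, by 3.0 kcal/mol. The second single-point level comes next. Going from B3LYP-D3(BJ)/def2-SVP to ωB97M-V/def2-TZVP//B3LYP-D3(BJ)/def2-SVP, in electronic energy in the gas phase, raises the barrier, counted from the separated molecules, by 2.5 kcal/mol.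

Now the barriers themselves, in the same order, with the geometry's own level at the head. With the saddle point and the minima on both sides kept as optimised at B3LYP-D3(BJ)/def2-SVP, the barrier in electronic energy above the separated molecules in the gas phase comes to 54.6 kcal/mol at B3LYP-D3(BJ)/def2-SVP, 57.6 kcal/mol at M06-2X/def2-TZVP and 57.1 kcal/mol at ωB97M-V/def2-TZVP.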